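`[H]/[N:3]=[C:6](/C)O.C[C:2](O)([OH:1])[CH2:8]O`

Six atoms make up the ring in which the bonds of this reaction change: N3, C6, C8, C2, O1 and H1. Each of its six edges is one of the bonds that change, running from N3 to C6, on to C8, C2 and O1, through H1 and back to N3. As drawn, the reaction is `[H]/[N:3]=[C:6](/C)O.C[C:2](O)([OH:1])[CH2:8]O>>C[C:2](O)=[O:1].C[C:6](O)([NH2:3])[CH2:8]O`.

On the left stand two molecules. In `[H]/[N:3]=[C:6](/C)O`, C6 carries a methyl group and a hydroxyl group and is doubly bonded to N3, which bears one hydrogen. In `C[C:2](O)([OH:1])[CH2:8]O`, C2 carries a methyl group, a hydroxyl group, the hydroxyl group made of O1 and H1, and the methylene carbon C8, which itself bears a hydroxyl group. On the right stand `C[C:2](O)=[O:1]`, where C2 keeps its methyl group and its hydroxyl group and is doubly bonded to O1, and `C[C:6](O)([NH2:3])[CH2:8]O`, where C6 has four single bonds, to its methyl group, its hydroxyl group, N3 and C8.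

Comparing the two sides gives the bond changes. The C8-C2 bond breaks and the new bond C6-C8 forms, which moves the methylene carbon with its hydroxyl group from one molecule to the other. The H1-O1 bond breaks and the new bond N3-H1 forms, which moves a hydrogen from oxygen to nitrogen in the same direction. C2-O1 rises to a double bond, and C6-N3 drops to a single bond.

Two questions stay open. Where on the path does the transition state lie? Do the bonds change together or one after the other?

The level is B3LYP-D3(BJ)/def2-SVP in the gas phase and the energies are given in electronic energy, unless something else is named; a barrier is counted from the complex of the two partners. The bond orders are of Wiberg's kind, in the IAO basis.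

The four bonds to watch are C6-C8, N3-H1, C8-C2 and H1-O1. On the climb, at 26% of the stretch of the path in which the bonds change the electronic energy at B3LYP-D3(BJ)/def2-SVP in the gas phase is 47.0 kcal/mol above the complex of the two partners, with C6-C8 at 2.71 Å (bond order 0.02), N3-H1 at 1.50 Å (0.22), C8-C2 at 2.05 Å (0.72), H1-O1 at 1.00 Å (0.65).

The next place to look is the saddle point itself. The transition state lies at 46% of the stretch of the path in which the bonds change, and judged by how far the bond changes have come, the transition state is central. How high does it stand? The calculation finds a barrier in electronic energy above the complex of the two partners at B3LYP-D3(BJ)/def2-SVP in the gas phase that comes to 63.4 kcal/mol, and beside it stands a barrier in electronic energy above the complex of the two partners at ωB97M-V/def2-TZVP//B3LYP-D3(BJ)/def2-SVP in the gas phase that comes to 73.7 kcal/mol.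

How do the four bonds compare at this saddle point? At the transition state, N3-H1 is further along than C6-C8, and at the transition state, H1-O1 is further along than C6-C8. At the transition state, C6-C8 is less advanced than C8-C2, and at the transition state, H1-O1 and N3-H1 are about equally far along.

On the far side of the saddle point, attention turns to the two carbon-carbon bonds, the one that forms and the one that breaks, and to the hydrogen on its new atom. On the descent, at 76% of the stretch of the path in which the bonds change the electronic energy at B3LYP-D3(BJ)/def2-SVP in the gas phase is 45.2 kcal/mol above the complex of the two partners, with C6-C8 at 2.17 Å (bond order 0.65), N3-H1 at 1.02 Å (0.83), C8-C2 at 2.59 Å (0.05), H1-O1 at 1.73 Å (0.07). At 76% of that stretch the path is not yet at its end: the energy there lies 56.5 kcal/mol above the minimum at the product end of the path. The calculation gives a reaction energy in electronic energy between the minima at the two ends of the path at B3LYP-D3(BJ)/def2-SVP in the gas phase that comes to -11.3 kcal/mol.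

What of the sequence of the bond changes? The path runs in one stage. Along the path N3-H1 changes before C6-C8, and along the path C6-C8 lags behind H1-O1. For the two bonds to H1, H1-O1 reaches half of its change at 37% of the stretch of the path in which the bonds change, and N3-H1 reaches half of its change at 38% of that stretch. For the two carbon-carbon bonds, C8-C2 reaches half of its change at 41% of that stretch, and C6-C8 reaches half of its change at 62% of that stretch.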